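Look first at the two ethers on the board, `[CH2:3]=[CH:4][C@@H:1]([O:9][C:2](=[CH2:6])C)C(C)=O` and `[CH2:3]=[CH:4][C@@H:1]([O:9][C:2](=[CH2:6])C)c1ccco1`. In each, C1 holds O9 and a vinyl group made of C4 and C3. O9 is bonded to C2, and C2 bears a methyl group and the methylene end C6. What differs? The group on C1: an acetyl group in one member, a 2-furyl ring in the other. And where does that group sit? Directly on a reacting atom. C1 loses a bond: O9-C1 breaks. At the other end of the chain, C6-C3 forms, and the reacting atoms form a ring of six atoms, a chair, at the transition state.

What would you expect from these structures? The forecaster pictured a transition state with O9-C1 stretched and C6-C3 just starting. The forecaster reasoned that C1 would carry some positive charge there. A 2-furyl ring should feed electron density into such a centre, and an acetyl group should pull density away from it. The forecaster expected the 2-furyl member to have the lower barrier, by a gap typical of swapping a donor ring for a carbonyl group at such a carbon.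

How high are the two barriers? Energies are given in electronic energy at ωB97M-V/def2-TZVP//B3LYP-D3(BJ)/def2-SVP in the gas phase, unless something else is named, and a barrier is counted from the reactant at its lowest located minimum. The blind forecast that the 2-furyl member would have the lower barrier holds: the barrier in electronic energy above the reactant at its lowest located minimum at ωB97M-V/def2-TZVP//B3LYP-D3(BJ)/def2-SVP in the gas phase for the acetyl member, 32.1 kcal/mol, is higher than that for the 2-furyl member, 30.6 kcal/mol. As for the size, the blind forecast of 4.0 kcal/mol for the gap by which the 2-furyl member would lie below the other, both barriers taken in electronic energy above the reactant at its lowest located minimum at ωB97M-V/def2-TZVP//B3LYP-D3(BJ)/def2-SVP in the gas phase, came out 2.5 kcal/mol too large. In the calculation, the barrier in electronic energy above the reactant at its lowest located minimum at ωB97M-V/def2-TZVP//B3LYP-D3(BJ)/def2-SVP in the gas phase of the acetyl member lies 1.5 kcal/mol above that of the 2-furyl member.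

Now you open up the two transition states. By bond order is meant the Wiberg bond order in the IAO basis, by charge the IAO charge, at B3LYP-D3(BJ)/def2-SVP. How far along is each one? The transition state is early in both members. Start at C1, where the group sits, and compare O9-C1 with C6-C3 inside each member. O9-C1 is further along than C6-C3 at the transition state of the acetyl member, and at the transition state of the 2-furyl member, C6-C3 is less advanced than O9-C1. Across the pair, the two members are about the same in the share of its change in bond order that C6-C3 has made, the share of its change in bond order that O9-C1 has made, the charge on C6 and the charge on C3, all at the transition state.

Next, the two atoms of the bond that breaks. The acetyl member shows -0.03 e on C1 at the transition state of the acetyl member and -0.43 e on O9. The 2-furyl member shows -0.01 e on C1 at the transition state of the 2-furyl member and -0.45 e on O9.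

Where does the step end? The reaction energy in electronic energy between the separate, relaxed molecules of the two sides at ωB97M-V/def2-TZVP//B3LYP-D3(BJ)/def2-SVP in the gas phase for the 2-furyl member, -24.1 kcal/mol, is lower than that for the acetyl member, -20.9 kcal/mol.

And what do you see at the level used for the geometries? The barrier in electronic energy above the reactant at its lowest located minimum at B3LYP-D3(BJ)/def2-SVP in the gas phase for the 2-furyl member, 21.8 kcal/mol, is lower than that for the acetyl member, 24.1 kcal/mol.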